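`C[N+:6](C)([CH2:3][C:9](N1CCCC1)=[CH2:2])[O-:8]`

A: Start at the nitrogen N6. It carries two methyl groups, a formal positive charge and O8, which bears the formal negative charge. The third carbon on N6 is the methylene C3.

B: And next to C3?

A: C9, which holds a pyrrolidine ring through that ring's nitrogen and is double-bonded to the terminal methylene C2. Here is the step: `C[N+:6](C)([CH2:3][C:9](N1CCCC1)=[CH2:2])[O-:8]>>C[N:6](C)[O:8][CH2:2][C:9](N1CCCC1)=[CH2:3]`.

B: What changes, going by the drawing?

A: C2-O8 forms and C3-N6 breaks. C9-C3 rises to a double bond and C2-C9 drops to a single bond. The step drawn here, read from left to right, is a [2,3]-Meisenheimer rearrangement of an allylic amine oxide.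

B: Then how high is its barrier? Which kind of energy do we quote for that one saddle point, and from which starting point do we count?

A: We need a stated basis. Unless something else is named, barriers are counted from the reactant at its lowest located minimum and given in electronic energy, in the gas phase, at ωB97M-V/def2-TZVP//B3LYP-D3(BJ)/def2-SVP. For this saddle point, the calculation finds a 27.7 kcal/mol barrier at ωB97M-V/def2-TZVP//B3LYP-D3(BJ)/def2-SVP in the gas phase, in electronic energy, above the reactant at its lowest located minimum.

B: That is the bare electronic energy. What comes with zero-point energy?

A: Zero-point energy is the vibrational energy that a molecule keeps even in its lowest vibrational level. With it, the climb comes out as a 25.4 kcal/mol barrier at ωB97M-V/def2-TZVP//B3LYP-D3(BJ)/def2-SVP in the gas phase, in electronic energy with zero-point energy, above the reactant at its lowest located minimum.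

B: And enthalpy?

A: The enthalpy count stands at a 25.6 kcal/mol barrier at ωB97M-V/def2-TZVP//B3LYP-D3(BJ)/def2-SVP in the gas phase, in enthalpy, above the reactant at its lowest located minimum.

B: Now free energy, with every mode harmonic.

A: Here we have a 25.2 kcal/mol barrier at ωB97M-V/def2-TZVP//B3LYP-D3(BJ)/def2-SVP in the gas phase, in free energy (harmonic, 1 atm), above the reactant at its lowest located minimum.

B: What of the low modes?

A: Treated after Grimme, they give a 25.2 kcal/mol barrier at ωB97M-V/def2-TZVP//B3LYP-D3(BJ)/def2-SVP in the gas phase, in free energy (low modes after Grimme, 1 atm), above the reactant at its lowest located minimum.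

B: And the standard state?

A: With the other standard state, the harmonic treatment gives a 25.2 kcal/mol barrier at ωB97M-V/def2-TZVP//B3LYP-D3(BJ)/def2-SVP in the gas phase, in free energy (harmonic, 1 M), above the reactant at its lowest located minimum. The Grimme treatment there gives a 25.2 kcal/mol barrier at ωB97M-V/def2-TZVP//B3LYP-D3(BJ)/def2-SVP in the gas phase, in free energy (low modes after Grimme, 1 M), above the reactant at its lowest located minimum.

B: Every one of these starts from the reactant at its lowest located minimum. Does the path itself start there?

A: The path has a minimum of its own at the reactant end. Counted from that point, the calculation has a 24.9 kcal/mol barrier at ωB97M-V/def2-TZVP//B3LYP-D3(BJ)/def2-SVP in the gas phase, in electronic energy, above the minimum at the reactant end of the path.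

B: Where does the step lead?

A: The step has a reaction energy of -20.6 kcal/mol at B3LYP-D3(BJ)/def2-SVP in the gas phase, in electronic energy, between the minima at the two ends of the path. It also has a reaction energy of -16.3 kcal/mol at ωB97M-V/def2-TZVP//B3LYP-D3(BJ)/def2-SVP in the gas phase, in electronic energy, between the minima at the two ends of the path.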